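What exactly changes when these two ketenes join, and what does the calculation give for the barrier of that step?

Start with what sits on the reacting atoms in the drawing: `O=[C:4]=[CH2:7].CS[CH:9]=[C:6]=O>>CS[C@H:9]1[C:4](=O)[CH2:7][C:6]1=O`. As drawn, from left to right, this step is a [2+2] cycloaddition of two ketenes to a cyclobutane-1,3-dione.

One molecule, `O=[C:4]=[CH2:7]`, is the parent ketene. Its central carbon, C4, carries a doubly bonded oxygen and is doubly bonded to C7. C7 is a methylene end, with two hydrogens and no other group. The other molecule, `CS[CH:9]=[C:6]=O`, is a ketene with a substituent. Its central carbon, C6, also carries a doubly bonded oxygen and is doubly bonded to C9. C9 carries one hydrogen and a methylthio group, whose sulfur is bonded directly to C9 and to a methyl group. The two molecules differ at one position: where C7 has a hydrogen, C9 has the methylthio group.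

Now read the pairing off the labels. The methylene end C7 meets the central carbon C6 of the sulfur-bearing ketene, and C7-C6 forms. The substituted end C9 meets the central carbon C4 of the parent ketene, and C4-C9 forms. C7-C4 drops to a single bond, and C9-C6 drops to a single bond. The two carbon-oxygen double bonds stand in the product as they stood in the ketenes.

The product, `CS[C@H:9]1[C:4](=O)[CH2:7][C:6]1=O`, has a new ring of four carbon atoms. In it the carbonyl carbons C4 and C6 are linked through C7 on one side and through C9 on the other; C7 bears its two hydrogens, and C9 bears its hydrogen and the methylthio group.

Both barriers are electronic energies in the gas phase, counted from the separated molecules, on geometries from B3LYP-D3(BJ)/def2-SVP. Between B3LYP/def2-SVP and B3LYP-D3(BJ)/def2-SVP this step's barrier moves by -4.8 kcal/mol: from 17.9 kcal/mol to 13.1 kcal/mol. For that change the class's median is -6.1 kcal/mol over 99 steps computed alike; eight of ten lie between -8.0 kcal/mol and -4.8 kcal/mol; this step lies at the upper edge of that span. Add the class's median to a barrier at B3LYP/def2-SVP: in eight of ten or more of these steps the sum lay within 1.9 kcal/mol of the barrier at B3LYP-D3(BJ)/def2-SVP; on a next step of the class allow for as much. For this step the sum is 11.8 kcal/mol and the barrier at B3LYP-D3(BJ)/def2-SVP 13.1 kcal/mol: 1.3 kcal/mol apart, within the allowance; with nothing added the two barriers lie 4.8 kcal/mol apart; this step is one of the 99 steps counted.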